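What do I quote as the barrier of this step, when one saddle point comes with several numbers?

Start with the drawing: `O=[S@@:8](c1ccoc1)[O:5][CH2:7][C:4](Cl)=[CH2:1]>>O=[S:8](c1ccoc1)([CH2:1][C:4](Cl)=[CH2:7])=[O:5]`. On the left, S8 carries an oxo oxygen, a furan ring and O5. O5 links S8 to the methylene carbon C7. C7 is bonded to C4, which bears the chlorine and a double bond to the methylene end C1. The chlorine therefore stands on the middle carbon of the three-carbon unit, next to both C1 and C7. On the right, S8 carries two oxo oxygens, the furan ring and C1.

As drawn, from left to right, this step is a [2,3] rearrangement of an allyl sulfinate to an allyl sulfone.

Follow the atoms. The new bond C1-S8 forms, and C7-O5 breaks. C1-C4 drops to a single bond, while C4-C7 rises to a double bond. O5-S8 rises to a double bond as well. The three carbons stay connected, and the chlorine stays on C4. At the transition state the reacting atoms form a ring of five atoms: S8, O5, C7, C4 and C1.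

That leaves several open questions. How high is the saddle point? From which minimum do we count? How does the number respond to another level of theory on the same geometries? What does a continuum solvent do to it? And where does the step end?

Fix the convention now: what follows is electronic energy at ωB97M-V/def2-TZVP on geometries from B3LYP-D3(BJ)/def2-SVP in the gas phase, with each barrier counted from the reactant at its lowest located minimum, wherever nothing else is named. The rearrangement has a barrier that comes to 41.1 kcal/mol in electronic energy above the reactant at its lowest located minimum at ωB97M-V/def2-TZVP//B3LYP-D3(BJ)/def2-SVP in the gas phase.

Now take the starting point. The saddle point stays one and the same, but the zero can be moved. The minimum at the reactant end of the path is a starting point of its own. Counted from there, the saddle point has a barrier that comes to 37.5 kcal/mol in electronic energy above the minimum at the reactant end of the path at ωB97M-V/def2-TZVP//B3LYP-D3(BJ)/def2-SVP in the gas phase.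

Next, keep the geometries and swap the method for the energies. With the saddle point and the minima on both sides kept as optimised at B3LYP-D3(BJ)/def2-SVP, the barrier in electronic energy above the reactant at its lowest located minimum in the gas phase comes to 40.1 kcal/mol at B3LYP-D3(BJ)/def2-SVP, 38.3 kcal/mol at B3LYP/6-31G(d), 46.4 kcal/mol at M06-2X/6-311+G(d,p) and 41.1 kcal/mol at ωB97M-V/def2-TZVP.

Each of these can also be read as a shift against the level that produced the geometries. One such comparison runs like this: in electronic energy in the gas phase, the change from B3LYP-D3(BJ)/def2-SVP to B3LYP/6-31G(d)//B3LYP-D3(BJ)/def2-SVP lowers the barrier, counted from the reactant at its lowest located minimum, by 1.8 kcal/mol. Beside it stands a second comparison: in electronic energy in the gas phase, the change from B3LYP-D3(BJ)/def2-SVP to M06-2X/6-311+G(d,p)//B3LYP-D3(BJ)/def2-SVP raises the barrier, counted from the reactant at its lowest located minimum, by 6.3 kcal/mol.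

Last comes the continuum solvent, with two models for each of two solvents. For the first solvent, at B3LYP-D3(BJ)/def2-SVP, in electronic energy, a conductor-like polarizable continuum model of acetonitrile in place of the gas phase lowers the barrier, counted from the reactant at its lowest located minimum, by 4.0 kcal/mol. Its second model gives a shift of its own: at B3LYP-D3(BJ)/def2-SVP, in electronic energy, the SMD (solvation model based on density) continuum model of acetonitrile in place of the gas phase lowers the barrier, counted from the reactant at its lowest located minimum, by 3.8 kcal/mol. Now turn to the other solvent: at B3LYP-D3(BJ)/def2-SVP, in electronic energy, a conductor-like polarizable continuum model of toluene in place of the gas phase lowers the barrier, counted from the reactant at its lowest located minimum, by 2.0 kcal/mol. Its second model completes the set: at B3LYP-D3(BJ)/def2-SVP, in electronic energy, the SMD (solvation model based on density) continuum model of toluene in place of the gas phase lowers the barrier, counted from the reactant at its lowest located minimum, by 1.6 kcal/mol.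

Where does the step lead? It leads to the sulfone on the right.

The step has a 2.7 kcal/mol reaction energy in electronic energy between the minima at the two ends of the path at B3LYP-D3(BJ)/def2-SVP in the gas phase.

The rearrangement has a -11.4 kcal/mol reaction energy in electronic energy between the minima at the two ends of the path at ωB97M-V/def2-TZVP//B3LYP-D3(BJ)/def2-SVP in the gas phase.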